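Reactant end of the path, nothing changed yet: two partners, and every bond still as drawn on the left of this line: `N#CC[C:4]#[N+:1][S-:7].C[C:2](C)=[CH:5]c1ncco1>>C[C:2]1(C)[C:4](CC#N)=[N:1][S:7][C@@H:5]1c1ncco1`. As drawn, from left to right, this step is a 1,3-dipolar cycloaddition of a nitrile sulfide to an alkene.

Left side, piece by piece. The nitrile sulfide `N#CC[C:4]#[N+:1][S-:7]` is a short chain of reacting atoms: C4 is triple-bonded to N1, and N1 is singly bonded to S7. As drawn, N1 carries a formal plus charge and S7 a formal minus charge. C4 bears a cyanomethyl group, so a methylene stands right next to the reacting carbon and links it to the cyano group. N1 and S7 bear nothing further.

The alkene `C[C:2](C)=[CH:5]c1ncco1` has its double bond between C2 and C5. C2 carries two methyl groups and no hydrogen. C5 carries one hydrogen and the oxazole ring, attached through the ring carbon that stands between the ring's oxygen and its nitrogen. The two alkene carbons are therefore quite differently substituted, and it helps to keep straight which one goes where.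

Now the right side. The product `C[C:2]1(C)[C:4](CC#N)=[N:1][S:7][C@@H:5]1c1ncco1` has no formal charges as drawn and holds a new five-membered ring of three carbons, one nitrogen and one sulfur. Walking round it by label: C2, C4, N1, S7, C5, and back to C2.

Two bonds form. C4-C2 forms between the carbon end of the chain and the alkene carbon with the two methyl groups. S7-C5 forms between the sulfur end of the chain and the alkene carbon with the oxazole ring. Nothing breaks outright. C2-C5 drops to a single bond. C4-N1 is drawn triple on the left and double on the right.

Substituents in the product, for later reference: C2 now has four carbon neighbours, its two methyl groups plus C4 and C5. C4 still bears the cyanomethyl group. C5 still bears its hydrogen and the oxazole ring, and it is drawn as a stereocentre. The cyano group and the oxazole ring look the same on both sides of the arrow.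

At B3LYP-D3(BJ)/def2-SVP in the gas phase: electronic energies, counted from the complex of the two partners; a bond's progress is the share made of its change in Wiberg bond order between the path's two ends. 16.9 kcal/mol is the barrier, -30.1 kcal/mol the reaction energy. The saddle point in numbers: C4-C2 2.22 Å (bond order 0.30) and S7-C5 2.88 Å (bond order 0.20). 26%: so far, on the mean, the two forming bonds have come at the saddle point; over 410 steps of the class, computed alike, the median is 27%, and the middle eight tenths run from 22% to 32%: this step lies inside that span. Up to a reaction energy of -33.6 kcal/mol, their median, these steps make up the more downhill half, with saddle points at a median of 26%; the other half at 29%: in this class the bonds have come less far at the saddle points of the more downhill steps; this step is of the less downhill half. From class to class: of the 87 classes computed alike, the third whose median reaction energies are the most downhill (-107.9 kcal/mol to -31.5 kcal/mol) has its classes' saddle points at a median of 27%, the middle third 39%, the third at the uphill end (-9.5 kcal/mol to +39.7 kcal/mol) 51%; this step's class, at -33.6 kcal/mol, is of the first third; for related steps textbooks know this direction, the more downhill the earlier the saddle point, as the Hammond postulate. On a next step of this step's class allow for 5 points to either side of the class's median: eight of ten or more of its steps lie within that; less far the more downhill that next step is. B3LYP-D3(BJ)/def2-SVP puts this step's reaction energy too high: on the same geometries ωB97M-V/def2-TZVP gives -42.6 kcal/mol. At ωB97M-V/def2-TZVP the median reaction energy for this step's class would be about -44 kcal/mol in place of -33.6 kcal/mol.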